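`COC(=O)OC/[C:6]([CH2:9]OC(=O)OC)=[O+:2]/[O-:3]`

H9-O3 has to be made and H9-C9 has to be broken in `COC(=O)OC/[C:6]([CH2:9]OC(=O)OC)=[O+:2]/[O-:3]>>COC(=O)OC/[C:6](=[CH:9]\OC(=O)OC)[O:2][OH:3]`.

The step drawn here, read from left to right, is a 1,4-shift of a hydrogen from the syn alkyl group of a carbonyl oxide to its end oxygen.

What is the reactant? It is a neutral carbonyl oxide. Its carbon, C6, is double-bonded to O2, which bears the formal positive charge. O2 is joined to the end oxygen, O3, which bears the formal negative charge. C6 also carries two carbon arms of the same constitution: each is a methylene carbon joined to the oxygen of a methyl carbonate group.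

Which arm supplies the hydrogen? The arm through C9 supplies it. Besides its bond to C6, C9 holds H9, a second hydrogen and the oxygen of its methyl carbonate group. The other arm has no labelled atom in the drawing.

What is new in the product? C9-C6 rises to a double bond, and C6-O2 drops to a single bond. C6 now bears a hydroperoxide group through O2, with the former H9 on O3. C9 now bears one hydrogen and its carbonate oxygen, and it is an alkene carbon. The formal charges on O2 and O3 are gone.

Both barriers are electronic energies in the gas phase, counted from the reactant at its lowest located minimum, on geometries from B3LYP-D3(BJ)/def2-SVP. +0.2 kcal/mol: by so much this step's barrier moves from B3LYP-D3(BJ)/def2-SVP, 16.7 kcal/mol, to ωB97M-V/def2-TZVP, 16.9 kcal/mol. Of its class 52 steps are computed alike: for them that move has a median of +0.1 kcal/mol, and eight of ten lie between -0.9 kcal/mol and +0.8 kcal/mol: this step lies inside that span. In the median the class hardly moves, by +0.1 kcal/mol: what matters is the allowance; take the barrier at B3LYP-D3(BJ)/def2-SVP of a next step computed alike and add the median of its class; the barrier at ωB97M-V/def2-TZVP should lie within 1.0 kcal/mol of that: eight of ten or more of the counted steps lay inside. Two distances for this step: 0.2 kcal/mol between its barriers at B3LYP-D3(BJ)/def2-SVP and at ωB97M-V/def2-TZVP as they stand, 0.1 kcal/mol once the median is added (16.8 kcal/mol): the latter is within the allowance. This step belongs to the 52 steps counted.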